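`[CH2:5]=[S+:7][O-:8].C[C:3](C)=[CH:1]c1cccnc1`

The ring in which the bonds change has five atoms: C5, S7, O8, C3 and C1. They belong to this reaction: `[CH2:5]=[S+:7][O-:8].C[C:3](C)=[CH:1]c1cccnc1>>C[C:3]1(C)[O:8][S:7][CH2:5][C@@H:1]1c1cccnc1`. The step drawn here, read from left to right, is a 1,3-dipolar cycloaddition of a sulfine (a thiocarbonyl oxide) to an alkene.

Take the left side. In the sulfine, C5, S7 and O8 form a chain, with a double bond between C5 and S7, a formal positive charge on S7 and a formal negative charge on O8. In the other molecule, C1 and C3 share a double bond. C3 carries two methyl groups, and C1 carries one hydrogen and the pyridine ring.

Now the right side. C5 is bonded to C1 and O8 to C3, so C5-C1 and O8-C3 are two new bonds, and they close a ring of five atoms with S7 in it. C5-S7 drops to a single bond, and C1-C3 drops to a single bond. S7 stays bonded to both C5 and O8, and the formal charges are gone. The transition state is exo.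

Energies and bond orders carry the account from here. The level is B3LYP-D3(BJ)/def2-SVP in the gas phase and the energies are given in electronic energy, unless something else is named; a barrier is counted from the complex of the two partners. The charges are IAO charges and the bond orders are of Wiberg's kind, in the IAO basis.

How many stages does the path have? The path has a single stage.

Where does the transition state lie? The transition state comes at 41% of the stretch of the path in which the bonds change. Judged by how far the bond changes have come, the transition state is early.

How high does the path climb? The calculation finds a barrier in electronic energy above the complex of the two partners at B3LYP-D3(BJ)/def2-SVP in the gas phase that comes to 18.1 kcal/mol. Beside it stands a barrier in electronic energy above the complex of the two partners at ωB97M-V/def2-TZVP//B3LYP-D3(BJ)/def2-SVP in the gas phase that comes to 24.8 kcal/mol.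

Do C5-C1 and O8-C3 change together or one after the other? C5-C1 reaches half of its change at 47% of the stretch of the path in which the bonds change, and O8-C3 reaches half of its change at 58% of that stretch.

The pairs to look at now are C5 with C1 and O8 with C3. 51% into the stretch of the path in which the bonds change, the electronic energy at B3LYP-D3(BJ)/def2-SVP in the gas phase stands at 16.6 kcal/mol above the complex of the two partners; C5-C1 is 2.07 Å long (bond order 0.56), O8-C3 is 2.16 Å long (0.38).

C5-C1 and O8-C3 are again the bonds to read. 98% into that stretch the energy stands at -22.2 kcal/mol; C5-C1 is 1.58 Å long (bond order 0.97), O8-C3 is 1.62 Å long (0.84). At 98% of that stretch the path is not yet at its end: the energy there lies 13.4 kcal/mol above the minimum at the product end of the path. The step as a whole comes out with a -35.6 kcal/mol reaction energy in electronic energy between the minima at the two ends of the path at B3LYP-D3(BJ)/def2-SVP in the gas phase. The def2-SVP basis is too small for the bonds of oxidised sulfur. With the geometries unchanged, a better level, ωB97M-V/def2-TZVP, gives this step a reaction energy of -31.8 kcal/mol.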